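Let us start at the board with the bonds we have to make in `[CH:1]#[N+:2][O-:6].c1coc([CH:8]=[S:9])n1>>c1coc([C@@H:8]2[O:6][N:2]=[CH:1][S:9]2)n1`: C1-S9 and O6-C8. On the drawing, no two bonded atoms are parted entirely. S9-C8 drops to a single bond, and C1-N2 is drawn triple on the left and double on the right.

As drawn, from left to right, this step is a 1,3-dipolar cycloaddition of a nitrile oxide to a thiocarbonyl group.

Partner A is `[CH:1]#[N+:2][O-:6]`, which bears C1, N2 and O6, and partner B is `[S:9]=[CH:8]c1ncco1`, which bears C8 and S9. Look at what sits on the reacting atoms. C1 carries one hydrogen and is bonded to N2, which in turn carries O6. C8 carries one hydrogen, S9 and a five-membered ring with oxygen and nitrogen in it. In the product, a new ring runs through C1, N2, O6, C8 and S9.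

That leaves us with several open questions. Does the path stop at an intermediate, or does it cross a single saddle point? Do the two new bonds take shape in step, or does one run ahead of the other? What does it cost to bend each partner into shape? How high is the pass, and where does the step end?

We begin with the shape of the path. The path has a single stage. The saddle point carries a single imaginary frequency of 296i cm-1. Which atoms are moving in that mode? C1-S9 makes up 78% of the stretching of the two forming bonds in the imaginary mode, and O6-C8 makes up 22% of the stretching of the two forming bonds in the imaginary mode.

Now let us fix our scale: the bond orders are of Wiberg's kind, in the IAO basis and the charges are IAO charges. The optimised saddle point has lengths of 2.36 Å for C1-S9 and 2.51 Å for O6-C8 at the transition state. At the close of the path, the ring has a C1-S9 distance of 1.76 Å at the product end of the path and an O6-C8 distance of 1.44 Å.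

How far has each new bond come at the top? The bond order of O6-C8 at the transition state, 0.16, is smaller than that of C1-S9, 0.32. C1-S9 stands at 30% of its change in bond order at the transition state, and O6-C8 stands at 17% of its change in bond order. Along the path O6-C8 lags behind C1-S9. What of the bonds already present in the partners? At the saddle point we find a bond order of 2.17 for C1-N2 at the transition state, a bond order of 1.59 for S9-C8 and a bond order of 1.45 for N2-O6.

Where between the two ends does this point lie? This is an early transition state, and on average the two forming bonds stand at 24% of their change in bond order at the transition state.

Now we can turn to the energies. Energies are given in free energy (harmonic, 1 atm) at B3LYP-D3(BJ)/def2-SVP in the gas phase, unless something else is named, and a barrier is counted from the separated molecules. For the bending of the partners, the electronic distortion energy of partner B at B3LYP-D3(BJ)/def2-SVP in the gas phase, 2.5 kcal/mol, is smaller than that of partner A, 11.4 kcal/mol. Set against that bending stands an electronic interaction energy of -12.7 kcal/mol between the two distorted partners at the transition state at B3LYP-D3(BJ)/def2-SVP in the gas phase.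

So how high is the pass? Keeping the structures of the saddle point and of the minima on both sides as B3LYP-D3(BJ)/def2-SVP gave them, the barrier in free energy (harmonic, 1 atm) above the separated molecules in the gas phase is 12.7 kcal/mol at B3LYP-D3(BJ)/def2-SVP, 14.5 kcal/mol at B3LYP-D3(BJ)/def2-TZVP, 16.6 kcal/mol at M06-2X/6-31G(d) and 18.5 kcal/mol at ωB97X-D/def2-TZVP.

And where do we land on the far side? The step closes with a reaction energy in free energy (harmonic, 1 atm) between the separate, relaxed molecules of the two sides at B3LYP-D3(BJ)/def2-SVP in the gas phase that comes to -20.2 kcal/mol. B3LYP-D3(BJ)/def2-SVP puts this step's reaction energy too high: on the same geometries ωB97M-V/def2-TZVP gives -29.3 kcal/mol in free energy. For steps of this kind ωB97M-V/def2-TZVP puts the barrier about 3 kcal/mol lower than ωB97X-D/def2-TZVP does, though there ωB97M-V is not clearly the better level.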